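Start with two molecules side by side: the fluoro member `O=C1C=C(F)[C@@H]1F` and the trimethylsilyl member `C[Si](C)(C)C1=CC(=O)[C@@H]1F`. Both are four-membered rings with a ring carbonyl, and each carries one fluorine on a ring carbon next to that carbonyl. Written out for the fluoro member, the step is `O=[C:7]1[CH:4]=[C:6](F)[C@@H:3]1F>>O=[C:7]=[CH:4]/[C:6](F)=[CH:3]\F`.

All ten members share this step. C7-C3 breaks and the ring opens to a chain. C7-C4 rises to a double bond, C6-C3 rises to a double bond, and C4-C6 drops to a single bond. In the drawn product C7 has two double bonds, one to C4 and one to oxygen, and C3 still holds its fluorine.

The only thing that varies is the group on C6. C6 is bonded to both C3 and C4 and lies across the ring from C7, so every group sits directly on an atom whose bonds change. Sorting by the atom attached to C6: formyl, acetyl, trifluoroacetyl, methoxycarbonyl and ethoxycarbonyl all attach through a carbonyl carbon; 4-methoxyphenyl and 4-pyridyl attach through a ring carbon; fluoro and bromo put a halogen there; trimethylsilyl attaches through silicon.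

How high is the climb, then, and what moves along with it?

First the convention: barriers are counted from the reactant at its lowest located minimum; unless something else is named they are given in electronic energy, in the gas phase, at ωB97M-V/def2-TZVP//B3LYP-D3(BJ)/def2-SVP. The calculation finds that the lowest barrier in electronic energy above the reactant at its lowest located minimum at ωB97M-V/def2-TZVP//B3LYP-D3(BJ)/def2-SVP in the gas phase in the series is 33.5 kcal/mol, for the fluoro member. Then the highest barrier in electronic energy above the reactant at its lowest located minimum at ωB97M-V/def2-TZVP//B3LYP-D3(BJ)/def2-SVP in the gas phase in the series is 38.9 kcal/mol, for the trimethylsilyl member. Between them lies a range of 5.4 kcal/mol between the lowest and the highest value of the barrier in electronic energy above the reactant at its lowest located minimum at ωB97M-V/def2-TZVP//B3LYP-D3(BJ)/def2-SVP in the gas phase in the series. The other halogen, bromo, comes with a 35.0 kcal/mol barrier in electronic energy above the reactant at its lowest located minimum at ωB97M-V/def2-TZVP//B3LYP-D3(BJ)/def2-SVP in the gas phase for the bromo member. Setting a ring against a carbonyl-linked group, the barrier in electronic energy above the reactant at its lowest located minimum at ωB97M-V/def2-TZVP//B3LYP-D3(BJ)/def2-SVP in the gas phase for the ethoxycarbonyl member, 36.1 kcal/mol, is lower than that for the 4-methoxyphenyl member, 37.3 kcal/mol. Within the carbonyl-linked set, the barrier in electronic energy above the reactant at its lowest located minimum at ωB97M-V/def2-TZVP//B3LYP-D3(BJ)/def2-SVP in the gas phase for the methoxycarbonyl member, 36.0 kcal/mol, and that for the acetyl member, 36.3 kcal/mol, are about the same. The formyl group brings a 35.9 kcal/mol barrier in electronic energy above the reactant at its lowest located minimum at ωB97M-V/def2-TZVP//B3LYP-D3(BJ)/def2-SVP in the gas phase for the formyl member. Pairing the second ring with the last carbonyl-linked group, the barrier in electronic energy above the reactant at its lowest located minimum at ωB97M-V/def2-TZVP//B3LYP-D3(BJ)/def2-SVP in the gas phase for the 4-pyridyl member, 36.9 kcal/mol, is higher than that for the trifluoroacetyl member, 35.6 kcal/mol.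

Where does the saddle point stand on the way from ring to chain? For what comes next, charges are IAO charges and bond orders are Wiberg bond orders in the IAO basis, at B3LYP-D3(BJ)/def2-SVP. In the optimised structures, the transition state is central in all ten members.

What do the breaking bond and C3 look like at that point? Start with a C7-C3 distance of 2.12 Å at the transition state of the fluoro member and a charge of 0.02 e on C3. Next to these stand a C7-C3 distance of 2.11 Å at the transition state of the trimethylsilyl member and a charge of 0.06 e on C3. The carbonyl-linked side offers a C7-C3 distance of 2.07 Å at the transition state of the trifluoroacetyl member and a charge of 0.10 e on C3. The first ring offers a C7-C3 distance of 2.12 Å at the transition state of the 4-methoxyphenyl member and a charge of 0.04 e on C3.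

Does the charge on C3 go along with the barrier here?

Among the ten members, in ten of the twenty pairs that differ in both, the lower barrier in electronic energy above the reactant at its lowest located minimum at ωB97M-V/def2-TZVP//B3LYP-D3(BJ)/def2-SVP in the gas phase goes with the less positive charge on C3 at the transition state, in the other ten with the more positive: the two do not go one way together; in six further pairs the barrier differs though that charge does not.

Now the reaction energies. The calculation has a reaction energy of -0.4 kcal/mol in electronic energy between the separate, relaxed molecules of the two sides at ωB97M-V/def2-TZVP//B3LYP-D3(BJ)/def2-SVP in the gas phase for the fluoro member. Beside it goes a reaction energy of -4.3 kcal/mol in electronic energy between the separate, relaxed molecules of the two sides at ωB97M-V/def2-TZVP//B3LYP-D3(BJ)/def2-SVP in the gas phase for the trimethylsilyl member. The ring gives a reaction energy of 1.6 kcal/mol in electronic energy between the separate, relaxed molecules of the two sides at ωB97M-V/def2-TZVP//B3LYP-D3(BJ)/def2-SVP in the gas phase for the 4-methoxyphenyl member. The carbonyl-linked set includes a reaction energy of -12.6 kcal/mol in electronic energy between the separate, relaxed molecules of the two sides at ωB97M-V/def2-TZVP//B3LYP-D3(BJ)/def2-SVP in the gas phase for the formyl member. It also includes a reaction energy of -10.8 kcal/mol in electronic energy between the separate, relaxed molecules of the two sides at ωB97M-V/def2-TZVP//B3LYP-D3(BJ)/def2-SVP in the gas phase for the trifluoroacetyl member.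

Does the reaction energy go along with the barrier here?

Among the ten members, in twelve of the twenty-four pairs that differ in both, the lower barrier in electronic energy above the reactant at its lowest located minimum at ωB97M-V/def2-TZVP//B3LYP-D3(BJ)/def2-SVP in the gas phase goes with the lower reaction energy between the separate, relaxed molecules of the two sides, in the other twelve with the higher: the two do not go one way together; in two further pairs the barrier differs though the reaction energy does not.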